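Reading `C=C/[CH:6]=[N+:1](\C)[CH2-:5].CO[C:8]#[CH:9]>>C=C[C@@H:6]1[N:1](C)[CH2:5][C:8](OC)=[CH:9]1`, the bonds to be made are C6-C9 and C5-C8, and neither has a counterpart on the reactant side. As drawn, from left to right, this step is a 1,3-dipolar cycloaddition of an azomethine ylide to an alkyne. The azomethine ylide `C=C/[CH:6]=[N+:1](/[CH2-:5])C` has its reacting atoms in the chain C6, N1, C5: C6 carries a hydrogen and a vinyl group and is double-bonded to N1; N1 bears a methyl group and a formal positive charge; C5 is a methylene end with a formal negative charge. The alkyne `[CH:9]#[C:8]OC` has a triple bond between C8 and C9, with a methoxy group on C8 and a hydrogen on C9. The product `C=C[C@H:6]1[CH:9]=[C:8](OC)[CH2:5][N:1]1C` is a neutral molecule with a ring of five atoms, N1, C5, C8, C9 and C6, and the formal charges on N1 and C5 are gone. C6-N1 drops to a single bond, and the triple bond C9-C8 gives way to the ring's one double bond; no atom leaves either molecule. C6 becomes a stereocentre, drawn in one configuration.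

The geometries come from B3LYP-D3(BJ)/def2-SVP and stay the same at both levels; the energies are electronic, in the gas phase; each reaction energy is taken between the separate, relaxed molecules of the two sides. For this step the calculation gives a reaction energy of -87.9 kcal/mol at B3LYP-D3(BJ)/def2-SVP and of -81.2 kcal/mol at B3LYP-D3(BJ)/def2-TZVP: a shift of +6.7 kcal/mol. For this class (482 counted steps), the shift has a median of +7.2 kcal/mol, eight of ten from +5.8 kcal/mol to +8.2 kcal/mol; this step, one of those counted, lies inside that span. For a further step in this class, the estimate of the reaction energy at B3LYP-D3(BJ)/def2-TZVP is the value at B3LYP-D3(BJ)/def2-SVP plus 7.2 kcal/mol, usually to within 1.4 kcal/mol, as far as that span reaches from the median; it is the shift's spread that the margin measures: how near either level comes to the true value is another matter. This step by the rule: -87.9 kcal/mol plus 7.2 kcal/mol comes to -80.7 kcal/mol; at B3LYP-D3(BJ)/def2-TZVP the calculation gives -81.2 kcal/mol, a gap of 0.5 kcal/mol, inside the margin.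

How often such an estimate holds was counted on some computed cases of the class; for further cases it may hold less often.

This step's reaction energy is better taken from ωB97M-V/def2-TZVP, which on the same geometries gives -94.4 kcal/mol.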